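Bonds to make in `COC(=O)C[C:2]#[N+:3][S-:5].Fc1cccc([CH:6]=[O:7])c1>>COC(=O)C[C:2]1=[N:3][S:5][C@@H:6](c2cccc(F)c2)[O:7]1`: C2-O7 and S5-C6. Two bonds form and none breaks outright, while C2-N3 goes from triple to double and O7-C6 drops to a single bond. The step drawn here, read from left to right, is a 1,3-dipolar cycloaddition of a nitrile sulfide to a carbonyl group. Partner A is `COC(=O)C[C:2]#[N+:3][S-:5]`, which bears C2, N3 and S5, and partner B is `[O:7]=[CH:6]c1cccc(F)c1`, which bears C6 and O7.

Looking at what sits around the reacting atoms: C2 carries a methylene group that leads on to the methyl ester, and C6 carries the fluorophenyl ring. N3 is formally positive and S5 formally negative. The product is a five-membered ring. Its atoms run C2, N3, S5, C6, O7 and back to C2.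

Open questions. Which partner gives up electrons as the two meet? How far apart are the reacting ends at the saddle point, and how far has each new bond come? How high is the climb, and where does the step end?

Start with the electrons. The gap from the HOMO of partner A to the LUMO of partner B at B3LYP-D3(BJ)/def2-SVP, 3.7 eV, is smaller than the gap from the HOMO of partner B to the LUMO of partner A at B3LYP-D3(BJ)/def2-SVP, 6.8 eV. A note for charges and bond orders: the bond orders are of Wiberg's kind, in the IAO basis and the charges are IAO charges, at B3LYP-D3(BJ)/def2-SVP. On charge flow, partner A has given up 0.15 e of charge at the transition state.

Now the geometry. The optimised structure has 1.92 Å for C2-O7 and 2.58 Å for S5-C6 at the transition state. The closed ring has a C2-O7 distance of 1.37 Å at the product end of the path and an S5-C6 distance of 1.89 Å.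

How far have the new bonds come? The bond order of C2-O7 at the transition state, 0.34, and that of S5-C6, 0.35, are about the same. In terms of progress, the two forming bonds have made 35% of their change in bond order on average at the transition state. The old multiple bonds show a bond order of 2.20 for C2-N3 and a bond order of 1.49 for O7-C6. Where does that put the saddle point between the two ends? The transition state is early, and the path runs in one stage.

On to energies. For these, what follows is electronic energy at ωB97M-V/def2-TZVP on geometries from B3LYP-D3(BJ)/def2-SVP in the gas phase, with each barrier counted from the separated molecules, wherever nothing else is named. How high is the climb? The calculation gives a barrier of 1.9 kcal/mol at ωB97M-V/def2-TZVP//B3LYP-D3(BJ)/def2-SVP in the gas phase, in electronic energy, above the separated molecules. Next to it stands a barrier of 11.8 kcal/mol at ωB97M-V/def2-TZVP//B3LYP-D3(BJ)/def2-SVP in the gas phase, in electronic energy, above the complex of the two partners. And the end of the step? The computed result is a -40.5 kcal/mol reaction energy at ωB97M-V/def2-TZVP//B3LYP-D3(BJ)/def2-SVP in the gas phase, in electronic energy, between the separate, relaxed molecules of the two sides.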